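A: The problem as set. Take the rearrangement `C[O:3][NH:4][N:2](O)[NH:6]C>>C[O:3][N:2](O)[NH:4][NH:6]C`. How high is the barrier, and which of the two new bonds, N4-N6 or N2-O3, is further along at the transition state? On the convention: barriers are counted from the reactant as the data set optimised it on its own; unless something else is named they are given in electronic energy, in the gas phase, at B3LYP-D3/TZVP. The saddle point and the energies, at B3LYP-D3/TZVP, come from the RGD1 data set, which assigned the saddle point to this reaction with a trained classifier and reports no path followed from it at a DFT level; ours, on the data set's geometries, are the bond orders and charges, at B3LYP-D3(BJ)/def2-SVP.

B: Read the structures for me.

A: In the reactant N4 carries the methoxy oxygen O3, and N2 carries the hydroxyl group and the methylamino nitrogen N6. N2 and N4 are bonded to each other on both sides of the equation. In the product O3 sits on N2 and N6 sits on N4. Thus N4-O3 breaks and N2-N6 breaks, while N2-O3 forms and N4-N6 forms. The two groups swap places across the retained nitrogen-nitrogen bond, and the reacting atoms O3, N4, N2 and N6 make a ring of four.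

B: What would one expect for the cost, from the drawing alone?

A: The forecaster reasoned that two bonds must be partly broken while the two new ones are only partly made. It reasoned that the lone pairs of the four heteroatoms would be pushed close together and should add repulsion. It thought that the same lone pairs could feed the developing bonds and soften the cost somewhat. The barrier was expected to exceed that of an ordinary single shift.

B: And the calculation?

A: It gives a barrier in electronic energy at B3LYP-D3/TZVP in the gas phase (above the reactant as the data set optimised it on its own) that comes to 77.2 kcal/mol. On the height: the blind forecast of 52.0 kcal/mol for the barrier in electronic energy at B3LYP-D3/TZVP in the gas phase (above the reactant as the data set optimised it on its own) came out 25.2 kcal/mol too low.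

B: What of the balance between the two sides?

A: The calculation gives a reaction energy in electronic energy at B3LYP-D3/TZVP in the gas phase (between the molecules of the two sides, each as the data set optimised it on its own) that comes to 1.5 kcal/mol. For the back reaction it gives a 75.7 kcal/mol reverse barrier in electronic energy at B3LYP-D3/TZVP in the gas phase (above the product as the data set optimised it on its own).

B: Now the geometry. What would the two forming distances look like?

A: The forecaster reasoned that a step with little energy change should place both forming bonds at long and comparable distances. It guessed that the oxygen contact would be marginally the shorter, because it pictured the smaller oxygen as sitting closer when bonding begins.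

B: And at the saddle point?

A: The calculated structure has N4-N6 at 1.66 Å and N2-O3 at 2.32 Å and N2-N6 at 1.75 Å and N4-O3 at 2.09 Å at the transition state. On the nitrogen-nitrogen contact: the forecast of 1.97 Å for N4-N6 came out 0.31 Å too long. On the nitrogen-oxygen contact: the forecast of 1.93 Å for N2-O3 came out 0.39 Å too short.

B: Distances between different elements are awkward to set side by side. Do you have bond orders?

A: Yes, with this meaning: the bond orders are of Wiberg's kind, in the IAO basis and the charges are IAO charges, at B3LYP-D3(BJ)/def2-SVP on the data set's geometries. For the forming pair, the bond order of N4-N6 at the transition state, 0.65, is larger than that of N2-O3, 0.15. For the breaking pair, the bond order of N2-N6 at the transition state, 0.60, is larger than that of N4-O3, 0.27.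

B: How far has each forming bond come, as a share of its own change?

A: On the shares: N4-N6 has made 62% of its change in bond order at the transition state, and N2-O3 has made 11% of its change in bond order. For the bond that O3 gives up, N4-O3 has made 75% of its change in bond order.

B: Then O3 has weak ties to both nitrogens there. What charge does it carry?

A: The calculation shows O3 with a charge of -0.63 e, beside N2 with a charge of 0.16 e.

B: And over all four bonds?

A: As a whole, on average the four forming and breaking bonds stand at 47% of their change in bond order, and the transition state is central.

The answer: a barrier of 77.2 kcal/mol in electronic energy at B3LYP-D3/TZVP in the gas phase (above the reactant as the data set optimised it on its own); N4-N6 further along than N2-O3 at the transition state.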